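Two bonds have to be made in `Clc1ccc([C:7]#[N+:2][S-:8])cc1.CC(=O)[C:6]#[CH:4]>>CC(=O)[c:6]1[s:8][n:2][c:7](-c2ccc(Cl)cc2)[cH:4]1`: C7-C4 and S8-C6. None has to be broken outright. C7-N2 and C4-C6 both stand as triple bonds on the left and as ring bonds on the right. The step drawn here, read from left to right, is a 1,3-dipolar cycloaddition of a nitrile sulfide to an alkyne.

On the left, C7 carries the chlorophenyl ring and is joined by a triple bond to N2, which bears the formal positive charge. S8 hangs on N2 and bears the formal negative charge. In the alkyne, C6 carries the acetyl group and C4 carries the one hydrogen. The chain C7, N2, S8 thus has two ends, C7 and S8, and the alkyne offers two carbons, C4 and C6. C7 meets C4 and S8 meets C6, so the acetyl group ends up on the carbon next to sulfur and the chlorophenyl ring on the carbon next to nitrogen, with C4 between C6 and C7. The ring on the right has five members, with one sulfur atom and one nitrogen atom side by side.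

Now to the calculation. In all that comes, the bond orders are of Wiberg's kind, in the IAO basis. Throughout, the level is B3LYP-D3(BJ)/def2-SVP in the gas phase and the energies are given in electronic energy, unless something else is named; a barrier is counted from the complex of the two partners.

The atoms to watch are the pairs C7 with C4 and S8 with C6. 2% into the stretch of the path in which the bonds change, the electronic energy at B3LYP-D3(BJ)/def2-SVP in the gas phase stands at 11.0 kcal/mol above the complex of the two partners; C7-C4 is 2.54 Å long (bond order 0.08), S8-C6 is 3.01 Å long (0.06).

How high does the path go? The calculation arrives at a barrier in electronic energy above the complex of the two partners at B3LYP-D3(BJ)/def2-SVP in the gas phase that comes to 13.9 kcal/mol. Beside it stands a barrier in electronic energy above the complex of the two partners at ωB97M-V/def2-TZVP//B3LYP-D3(BJ)/def2-SVP in the gas phase that comes to 16.1 kcal/mol.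

Where on the path does the transition state lie? The transition state comes at 20% of the stretch of the path in which the bonds change. Judged by how far the bond changes have come, the transition state is early.

In how many stages do C7-C4 and S8-C6 change? Along the path the bonds change in one stage. And where along that stretch does each of them reach the midpoint of its change? C7-C4 is half changed at 39% of the stretch of the path in which the bonds change. S8-C6 is half changed at 53% of that stretch.

One point past the transition state remains to be read. The atoms are again C7 with C4 and S8 with C6. 74% into the stretch of the path in which the bonds change, the electronic energy at B3LYP-D3(BJ)/def2-SVP in the gas phase stands at 31.5 kcal/mol below the complex of the two partners; C7-C4 is 1.51 Å long (bond order 1.07), S8-C6 is 2.26 Å long (0.82). At 74% of that stretch the path is not yet at its end: the energy there lies 42.6 kcal/mol above the minimum at the product end of the path. The step as drawn has a reaction energy of -74.1 kcal/mol in electronic energy between the minima at the two ends of the path at B3LYP-D3(BJ)/def2-SVP in the gas phase. This step's reaction energy is better taken from ωB97M-V/def2-TZVP, which on the same geometries gives -82.1 kcal/mol.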